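`COc1ccc([C:6](/[CH:2]=[CH:4]\[CH3:7])=[O:5])cc1>>COc1ccc(/[C:6](=[CH:2]/[CH:4]=[CH2:7])[OH:5])cc1`

`FC(F)(F)c1cccc([C:6](/[CH:2]=[CH:4]\[CH3:7])=[O:5])c1>>FC(F)(F)c1cccc(/[C:6](=[CH:2]/[CH:4]=[CH2:7])[OH:5])c1`

Taken from left to right as drawn, each of the two reactions is a [1,5] sigmatropic shift of hydrogen from a methyl group, cis to the carbonyl group, to the oxygen of an enone or enal, giving a dienol.

Both reactions share the same chain of reacting atoms, C7, C4, C2, C6 and O5, the same hydrogen H7 and the same changes of bonding. On the left-hand side of each stands an enone: C6 is the carbonyl carbon, double-bonded to O5 and single-bonded to C2; C2 is double-bonded to C4; and C4 carries the methyl carbon C7, which holds H7. On the right-hand side of each stands a dienol. H7-O5 forms, giving the hydroxyl group, and H7-C7 breaks. C7-C4 and C2-C6 each rise to a double bond, which leaves C7 as a methylene end; C4-C2 and C6-O5 each drop to a single bond. The one group that is changed is the aryl group on C6: a benzene ring carrying a methoxy group para to C6 in the 4-methoxyphenyl member, and a benzene ring carrying a trifluoromethyl group meta to C6 in the 3-(trifluoromethyl)phenyl member. On both sides of each reaction this ring is bonded directly to C6, an atom whose bonds change. The methoxy group and the trifluoromethyl group stand further off, on the ring, and neither bears a reacting atom.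

Either member's reaction energy is a difference between the reactant and the product, each at its lowest located minimum: right-hand side less left-hand side; lower means further towards the negative; at 1.0 kcal/mol or less apart, two reaction energies are too close to call; reactants and products keep the structures optimised at B3LYP-D3(BJ)/def2-SVP, at whichever level their energy is computed; only the level changes; the reaction energies stay electronic and in the gas phase. Taken at M06-2X/def2-TZVP, the reaction energy is 7.8 kcal/mol in the 4-methoxyphenyl member's case and 6.7 kcal/mol in the 3-(trifluoromethyl)phenyl member's; the two differ by 1.1 kcal/mol, with the 3-(trifluoromethyl)phenyl member the lower. At ωB97M-V/def2-TZVP the 4-methoxyphenyl member shows a reaction energy of 10.5 kcal/mol, the 3-(trifluoromethyl)phenyl member one of 9.6 kcal/mol; with a difference of 0.9 kcal/mol no lower member is named. Subtracting the 4-methoxyphenyl member's reaction energy from the 3-(trifluoromethyl)phenyl member's gives the energy of a formal exchange: the 3-(trifluoromethyl)phenyl member's reaction forwards, the 4-methoxyphenyl member's backwards. From M06-2X/def2-TZVP to ωB97M-V/def2-TZVP, +2.7 kcal/mol is the shift of the 4-methoxyphenyl member's reaction energy and +2.9 kcal/mol that of the 3-(trifluoromethyl)phenyl member's; the difference between the two changes by 0.2 kcal/mol, from -1.1 kcal/mol to -0.9 kcal/mol. The count for this class covers 148 pairs built from 120 reactions: 0.2 kcal/mol is the median size of a difference's change, 1.8 kcal/mol that of a reaction energy's shift; in eight pairs out of ten the change is 0.4 kcal/mol or less; for the 87 pairs that can be ranked at M06-2X/def2-TZVP, the ranking at ωB97M-V/def2-TZVP is the same in 75, reversed in none and too close to call in 12; this pair was itself counted for the class. For a pair of the class that was not counted, take the difference as it stands at M06-2X/def2-TZVP and use that value at ωB97M-V/def2-TZVP: eight pairs out of ten stay within 0.4 kcal/mol; in 75 of the 87 ranked pairs the lower member stays the same; single reaction energies are shifted at least twice as much, 1.8 kcal/mol against 0.2 kcal/mol in the median; the accuracy of either level is not what these counts test. This pair's own difference changes by 0.2 kcal/mol between the two settings, within the rule's 0.4 kcal/mol; the 3-(trifluoromethyl)phenyl member lies lower at M06-2X/def2-TZVP, while at ωB97M-V/def2-TZVP no lower member can be named.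

How often such an estimate holds was counted on some computed cases of the class; for further cases it may hold less often.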